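One look at the two ends of this step started the thinking: `C/[CH:6]=[CH:5]/[CH2:9][O:8]/[CH:7]=[CH:3]/c1cccc(Cl)c1>>C[C@H:6]([CH:5]=[CH2:9])[C@H:3](c1cccc(Cl)c1)[CH:7]=[O:8]`. The forecaster thought at once of a six-membered pericyclic array closing up inside the chain. As drawn, from left to right, this step is a Claisen-type [3,3]-sigmatropic rearrangement of an allyl vinyl or allyl aryl ether, sulfide or amine.

The drawing can be read without any computing. In the reactant, O8 links C9 of the allyl part to C7 of the vinyl part. C3 carries the chlorophenyl ring, with its chlorine in the meta position, and C6 carries the methyl group. C3-C6 forms and O8-C9 breaks. C7-O8 rises to a double bond, which gives the aldehyde at the product end. C3-C7 drops to a single bond. On the allyl side, C5-C6 drops to a single bond and C9-C5 rises to a double bond, which leaves a terminal alkene.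

For anyone planning this rearrangement, the first thing to estimate is the height of the climb. The forecaster reasoned that the methyl group on C6 would raise the barrier slightly. It reasoned that the aryl group on C3 would tend to lower the barrier by conjugating with radical-like character at that end. The forecaster judged the meta chlorine to be electronically mild. The forecaster argued that bringing the open chain into the cyclic array should add a free-energy cost on top of the electronic barrier. The forecaster concluded that the barrier would lie close to that of a plainly substituted parent ether.

Then came the geometry. The forecaster pictured a dissociative saddle point. The breaking carbon-oxygen bond should be well stretched, and the forming carbon-carbon bond should still be long. The forecaster reasoned that the aryl group and the methyl group would both push the structure further in that direction. The forecaster judged the changes in bond order to be roughly balanced, and it concluded that the transition state would be central.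

Now for the calculation. Here the level is ωB97M-V/def2-TZVP//B3LYP-D3(BJ)/def2-SVP in the gas phase, energies are told in free energy (low modes after Grimme, 1 M) and a barrier is measured from the minimum at the reactant end of the path, save where something else is named. The saddle point it locates has a single imaginary frequency of 352i cm-1. The reacting atoms form a ring of six atoms, arranged as a chair. The path runs in one stage.

The climb comes first. One set of structures, the saddle point and the minima on both sides as optimised at B3LYP-D3(BJ)/def2-SVP, gives a barrier in free energy (low modes after Grimme, 1 M) above the minimum at the reactant end of the path in the gas phase of 23.6 kcal/mol at B3LYP-D3(BJ)/def2-SVP, 30.7 kcal/mol at M06-2X/def2-TZVP, 27.9 kcal/mol at ωB97X-D/6-311+G(d,p), 29.6 kcal/mol at ωB97X-D/def2-TZVP and 29.4 kcal/mol at ωB97M-V/def2-TZVP. The blind forecast of 27.5 kcal/mol for the barrier in free energy (low modes after Grimme, 1 M) above the minimum at the reactant end of the path at ωB97M-V/def2-TZVP//B3LYP-D3(BJ)/def2-SVP in the gas phase lies 1.9 kcal/mol under the calculated value and counts as a hit. The whole step comes to a -13.6 kcal/mol reaction energy between the minima at the two ends of the path, in free energy (low modes after Grimme, 1 M) at ωB97M-V/def2-TZVP//B3LYP-D3(BJ)/def2-SVP in the gas phase.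

Next comes the saddle point itself, starting with the new bond. The optimised structure has C3-C6 at 2.44 Å at the transition state, against C3-C6 at 1.55 Å at the product end of the path. The blind forecast of 2.25 Å for C3-C6 at the transition state is 0.19 Å shorter than the calculated value.

The bond that breaks is the next one to read. It runs from O8-C9 at 1.43 Å at the reactant end of the path to O8-C9 at 2.03 Å at the transition state. The forecast of 1.95 Å for O8-C9 is 0.08 Å shorter than the calculated value and counts as a hit.

Distances are only part of what a chemist wants from a saddle point, so the electrons come next. Charges are IAO charges and bond orders are Wiberg bond orders in the IAO basis, at B3LYP-D3(BJ)/def2-SVP. The oxygen of the breaking bond carries -0.32 e on O8 at the reactant end of the path and -0.42 e on O8 at the transition state. Its carbon partner carries -0.04 e on C9 at the reactant end of the path and -0.14 e on C9 at the transition state.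

The two bonds that the drawing marks as changing come out with a bond order of 0.26 for C3-C6 and a bond order of 0.34 for O8-C9. Around the ring, the computed values include a bond order of 1.47 for C7-O8 and a bond order of 1.45 for C9-C5. The remaining pair comes to a bond order of 1.41 for C3-C7 and a bond order of 1.49 for C5-C6.

How far has each bond come? C3-C6 stands at 27% of its change in bond order, and O8-C9 stands at 63% of its change in bond order. At the transition state, O8-C9 is further along than C3-C6. Taken bond by bond, these two changes in bond order are less balanced than the forecaster judged. In the motion across the saddle point, of the stretching of the two forming and breaking bonds in the imaginary mode, O8-C9 makes up 64%. The two forming and breaking bonds have made 45% of their change in bond order on average at the transition state. The blind forecast that the transition state would be central holds: the transition state is central.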